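Let us look at what is drawn on the board: `O=c1o[cH:6][cH:3][cH:2][cH:9]1.C1CC1[CH:7]=[CH2:8]>>O=C1O[C@H:6]2[CH:3]=[CH:2][C@@H:9]1[CH2:8][C@H:7]2C1CC1`. In `O=c1[cH:9][cH:2][cH:3][cH:6]o1` the ring carbon C6 sits next to the ring oxygen, and C9 sits next to the carbonyl carbon. On the partner, C7 carries a cyclopropyl group and C8 is a bare methylene end. Two bonds form, C9-C8 and C6-C7. Our second member is drawn the same way with `[CH2:8]=[CH:7]c1ccsc1` as the partner, where a 3-thienyl group stands on C7 in place of the cyclopropyl group. That is the one change, and it sits directly on a carbon that takes on a new bond.

The forecaster reasoned that the carbonyl group would draw electron density out of the diene ring. It reasoned that the rate would hang on how well the group on C7 could ease the electron deficiency building at that carbon. The forecaster judged that a 3-thienyl ring would serve well there as a pi donor. A cyclopropyl group should donate through its bent ring bonds more weakly. The forecaster expected the conjugation lost at C7 in the thienyl partner to cost less than this gain. The forecaster concluded that the 3-thienyl member would have the lower barrier, and it guessed how wide the gap would be.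

Read every energy as electronic energy at ωB97M-V/def2-TZVP on geometries from B3LYP-D3(BJ)/def2-SVP in the gas phase unless the sentence names something else, and every barrier as measured from the separated molecules. The blind forecast that the 3-thienyl member would have the lower barrier holds: the barrier in electronic energy above the separated molecules at ωB97M-V/def2-TZVP//B3LYP-D3(BJ)/def2-SVP in the gas phase for the cyclopropyl member, 21.5 kcal/mol, is higher than that for the 3-thienyl member, 20.4 kcal/mol. On the size of the gap, the blind forecast of 2.0 kcal/mol for the gap by which the 3-thienyl member would lie below the other, both barriers taken in electronic energy above the separated molecules at ωB97M-V/def2-TZVP//B3LYP-D3(BJ)/def2-SVP in the gas phase, came out 0.9 kcal/mol too large, which counts as a hit. Setting the two members against each other, the barrier in electronic energy above the separated molecules at ωB97M-V/def2-TZVP//B3LYP-D3(BJ)/def2-SVP in the gas phase of the 3-thienyl member lies 1.1 kcal/mol below that of the cyclopropyl member.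

We turn now to the transition states, one bond at a time. Charges are IAO charges and bond orders are Wiberg bond orders in the IAO basis, at B3LYP-D3(BJ)/def2-SVP. The group stands on C7. The next bond to ask about is C6-C7. C6-C7 at the transition state of the cyclopropyl member, 2.20 Å, is shorter than that bond at the transition state of the 3-thienyl member, 2.26 Å. Turning to the methylene end, C9-C8 at the transition state of the cyclopropyl member, 2.21 Å, is longer than that bond at the transition state of the 3-thienyl member, 2.12 Å.

Now each member on its own. C9-C8 at the transition state of the cyclopropyl member, 2.21 Å, and C6-C7, 2.20 Å, are about the same, and C9-C8 and C6-C7 are about equally far along at the transition state of the cyclopropyl member. C6-C7 at the transition state of the 3-thienyl member, 2.26 Å, is longer than C9-C8, 2.12 Å. Along the path, the transition state of the cyclopropyl member is early, and the transition state of the 3-thienyl member is central. Around the four reacting carbons, the two members are about the same in the charge on C9, the charge on C6, the charge on C8 and the charge on C7, all at the transition state.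

As for where the step ends, the reaction energy in electronic energy between the separate, relaxed molecules of the two sides at ωB97M-V/def2-TZVP//B3LYP-D3(BJ)/def2-SVP in the gas phase for the cyclopropyl member, -30.5 kcal/mol, is lower than that for the 3-thienyl member, -28.9 kcal/mol. For a second look at the barriers, the barrier in electronic energy above the separated molecules at B3LYP-D3(BJ)/def2-SVP in the gas phase for the cyclopropyl member, 17.6 kcal/mol, is higher than that for the 3-thienyl member, 16.0 kcal/mol.

Does the C6-C7 distance at the transition state go along with the barrier here?

In this pair the lower barrier in electronic energy above the separated molecules at ωB97M-V/def2-TZVP//B3LYP-D3(BJ)/def2-SVP in the gas phase goes with the longer C6-C7 distance at the transition state.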